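Student: What can I read off this step from its structures alone?

Tutor: Start with the groups at the reacting atoms in the drawing: `CC/[CH:5]=[N+:1](/C)[O-:6].N#CC[CH:4]=[CH2:9]>>CC[C@@H:5]1[N:1](C)[O:6][CH2:9][C@H:4]1CC#N`. As drawn, from left to right, this step is a 1,3-dipolar cycloaddition of a nitrone to an alkene. The left-hand molecule is the nitrone. Its C5 carries an ethyl group and one hydrogen and is double-bonded to N1, while N1 carries a methyl group and O6. N1 bears a formal positive charge and O6 a formal negative charge. The alkene is the second molecule on that side. Its C4 carries a cyanomethyl group and one hydrogen, and its C9 is a methylene end. The right side holds one molecule, a saturated ring of five atoms, which runs from C5 through N1, O6, C9 and C4 back to C5. Two bonds are new there: C5-C4 forms, joining the ethyl-bearing carbon to the cyanomethyl-bearing one, and O6-C9 forms, joining the oxygen to the methylene end. C5-N1 drops to a single bond. C4-C9 drops to a single bond. The formal charges on N1 and O6 are gone. C5 and C4 are stereocentres in the ring, each drawn with a defined configuration.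

Reaction energies are differences between the separate, relaxed molecules of the two sides; the comparison is of electronic energies in the gas phase; both levels are run on one set of geometries, from B3LYP-D3(BJ)/def2-SVP. From B3LYP-D3(BJ)/def2-SVP to ωB97M-V/def2-TZVP this step's reaction energy goes from -28.3 kcal/mol to -31.6 kcal/mol; that is a shift of -3.3 kcal/mol. Among the 482 steps counted for this class, the same change of level shifts the reaction energy by -3.8 kcal/mol in the median, by -6.0 kcal/mol to -2.4 kcal/mol in eight of ten; among those counted, this step lies inside that span. With a further step of this class in hand, take 3.8 kcal/mol off its reaction energy at B3LYP-D3(BJ)/def2-SVP to estimate the one at ωB97M-V/def2-TZVP, allowing 2.2 kcal/mol, as far as that span reaches from the median; what the margin covers is the shift's spread among the counted steps, not the error of either level. Applied to this step, the rule turns -28.3 kcal/mol into -32.1 kcal/mol (less 3.8 kcal/mol); at ωB97M-V/def2-TZVP the calculation gives -31.6 kcal/mol; the two values lie 0.5 kcal/mol apart, inside the margin.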